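`N#C[C:6]([O:2][CH2:4][CH:9]=[CH2:5])=[S:7]>>N#C[C:6](=[O:2])[S:7][CH2:5][CH:9]=[CH2:4]`

`c1ccc([C:6]([O:2][CH2:4][CH:9]=[CH2:5])=[S:7])cc1>>c1ccc([C:6](=[O:2])[S:7][CH2:5][CH:9]=[CH2:4])cc1`

Taken from left to right as drawn, each of the two reactions is a [3,3] rearrangement of an O-allylic thiono compound to the S-allylic thiolo compound, drawn as one step.

Both the cyano member and the phenyl member are built on one frame: an allyl unit of C4, C9 and C5, and a carbon, C6, that bears O2 and S7. On the left-hand side of each reaction, C6 is double-bonded to S7 and single-bonded to O2, O2 holds the allyl unit through its methylene end C4, and C5 is the terminal alkene carbon, double-bonded to C9. On the right-hand side, C6 is double-bonded to O2 and single-bonded to S7, S7 holds the allyl unit through C5, now the methylene end, and C4 is the terminal alkene carbon. The new bond on the right-hand side is S7-C5, and O2-C4 is lost. C6-O2 rises to a double bond and S7-C6 drops to a single bond; C4-C9 rises to a double bond and C9-C5 drops to a single bond. The one group changed is the substituent on C6: a cyano group in the cyano member, a phenyl group in the phenyl member. On each side that group sits directly on C6, an atom whose bonds change.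

Two reaction energies within 1.0 kcal/mol of each other are too close to call; otherwise the more negative one is named as the lower; right-hand side less left-hand side, taken between the reactant and the product, each at its lowest located minimum: that is either member's reaction energy; the reaction energies compared are electronic ones, from the single level B3LYP-D3(BJ)/def2-SVP; the four numbers rest on the structures optimised in the gas phase.

For the reaction energy in the gas phase the calculation returns -9.9 kcal/mol for the cyano member and -10.9 kcal/mol for the phenyl member, 1.0 kcal/mol from each other: no lower member is named.

In a conductor-like polarizable continuum model of acetonitrile the reaction energy of the cyano member is -9.9 kcal/mol and that of the phenyl member -11.2 kcal/mol; the two differ by 1.3 kcal/mol, with the phenyl member the lower.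

The difference, the phenyl member's reaction energy less the cyano member's, is what a formal exchange would cost or give: the phenyl member's reaction forwards together with the cyano member's backwards.

From the gas phase to the conductor-like model of acetonitrile, 0.0 kcal/mol is the shift of the cyano member's reaction energy and -0.3 kcal/mol that of the phenyl member's; the difference reads -1.0 kcal/mol in the gas phase and -1.3 kcal/mol in the conductor-like model of acetonitrile and so changes by 0.3 kcal/mol.

In this class, where 143 pairs of 121 reactions are counted, a reaction energy shifts by 0.4 kcal/mol in the median, a difference by 0.3 kcal/mol (sizes only); eight in ten differences change by 0.6 kcal/mol at most; of 64 pairs with a lower member in the gas phase, that member is still the lower in the conductor-like model of acetonitrile in 52, the other one in none, and the call is too close in 12; this pair is one of the pairs counted for the class.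

Given a further pair from this class, estimate the difference in the conductor-like model of acetonitrile by the one in the gas phase; eight times out of ten the two lie within 0.6 kcal/mol; of the 64 ranked pairs the ranking survives in 52; a difference changes by 0.3 kcal/mol in the median, a reaction energy on its own shifts by 0.4 kcal/mol: more, though not twice as much; the 0.6 kcal/mol reflects how the differences scatter, not how accurate the continuum model is.

Carried over unchanged, this pair's difference would be off by 0.3 kcal/mol, within the 0.6 kcal/mol allowed; and a ranking is possible in the conductor-like model of acetonitrile (the phenyl member lower) but not in the gas phase.

How often such an estimate holds was counted on some computed cases of the class; for further cases it may hold less often.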